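`C[CH:4]=[N+:7]=[N-:3].C[C:9]([N+](=O)[O-])=[CH2:5]`

C4-C5 forms as a new carbon-carbon bond and N3-C9 forms as a new carbon-nitrogen bond, and in the same step C4-N7 drops to a single bond and C5-C9 drops to a single bond. One reactant is diazoethane, `C[CH:4]=[N+:7]=[N-:3]`. Its carbon C4 carries a methyl group and one hydrogen and is doubly bonded to N7, which bears a formal positive charge; N7 is doubly bonded to the terminal atom N3, which bears a formal negative charge. The other reactant, `C[C:9]([N+](=O)[O-])=[CH2:5]`, is an alkene. Its atom C5 is a methylene end with two hydrogens, and C9, at the other end of the double bond, carries a methyl group and a nitro group. The new bonds therefore pair the methyl-bearing carbon of diazoethane with the methylene end of the alkene, and the terminal nitrogen with the carbon that holds the nitro group. The product, `C[C@@H:4]1[N:7]=[N:3][C@:9](C)([N+](=O)[O-])[CH2:5]1`, contains a ring of five atoms, running from C4 to N7, N3, C9 and C5 and back to C4. N7 and N3 stand next to each other in this ring, joined by a double bond, and neither carries a hydrogen. C4 keeps its methyl group and its hydrogen and lies between N7 and C5. C5 is a ring methylene between C4 and C9. C9 lies between N3 and C5 and holds both the methyl group and the nitro group, which stay outside the ring. Both C4 and C9 are stereocentres in the product as drawn.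

For this reaction's class there is a card, counted over 55 reactions that we computed ourselves; as drawn, each is a 1,3-dipolar cycloaddition of a diazo compound to an alkene, and each has a path that joins its two ends; all of them are computed here along the path that bonds the substituted carbon of the alkene to the nitrogen end of the dipole, pair a diazo compound with a 1,1-disubstituted alkene, and vary in the group on the diazo carbon and in the second group on the carbon that bears a methyl group. At ωB97M-V/def2-TZVP//B3LYP-D3(BJ)/def2-SVP in the gas phase, all energies are electronic; a barrier counts from the separated molecules. Eight of ten barriers of the card lie between 11.4 kcal/mol and 22.4 kcal/mol; the median is 16.9 kcal/mol. How far such an estimate carries, the members show: left out in turn and given the median of the others, they are missed by 3.8 kcal/mol on the mean; for 31% of them the estimate lies within two kcal/mol. Left out in its turn, this reaction is given 16.9 kcal/mol. The calculation gives a barrier of 5.8 kcal/mol. Among the card's barriers this one lies under the lower end of the span that holds eight of ten. The estimate came out 11.1 kcal/mol too high, a miss larger than the card's mean error of 3.8 kcal/mol. At the saddle point, for C4-C5 eight of ten of the card's reactions have 2.11 Å to 2.24 Å, the card estimates 2.20 Å, and the calculation gives 2.16 Å; for N3-C9 eight of ten of the card's reactions have 2.21 Å to 2.47 Å, the card estimates 2.32 Å, and the calculation gives 2.47 Å. As judged by how far its bonds have changed, the saddle point is early.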